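Start with the two molecules as they are drawn, and look at what sits on the reacting atoms. The hydroxy member is `C/[CH:3]=[C:2](O)/[C:1](C)=[N:5]/N`, and the methyl member is `C[C:1](=[N:5]\N)/[C:2](C)=[CH:3]/C`. In each of them you find a chain of four reacting atoms: C3, C2, C1 and N5. C3 carries a methyl group and a hydrogen, C1 carries a methyl group, and N5 carries an amino group. The one thing that differs is the group on C2: a hydroxy group in one molecule, a methyl group in the other.

What happens to the chain? Its two ends meet. C3-N5 forms, and a ring closes; for the hydroxy member the whole change reads `C/[CH:3]=[C:2](O)/[C:1](C)=[N:5]/N>>C[CH:3]1[N:5](N)[C:1](C)=[C:2]1O`. Inside the chain, C2-C3 drops to a single bond, C1-C2 rises to a double bond, and C1-N5 drops to a single bond. The reacting atoms form a ring of four atoms at the transition state.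

Where does the varied group stand in all this? C2 is an inner atom of the chain. It takes no part in the new bond, but it is joined directly to C3, the carbon end of that bond, and both bonds from C2 into the chain change their order as drawn.

That leaves you with open questions. How high is the barrier in each member? How long is the new bond at each transition state? Where does the step end in energy?

Before any energy, fix the convention: the level is ωB97M-V/def2-TZVP//B3LYP-D3(BJ)/def2-SVP in the gas phase and the energies are given in electronic energy, unless something else is named; a barrier is counted from the minimum at the reactant end of the path. Now the barrier: going from the methyl member to the hydroxy member raises the barrier in electronic energy above the minimum at the reactant end of the path at ωB97M-V/def2-TZVP//B3LYP-D3(BJ)/def2-SVP in the gas phase by 6.6 kcal/mol, from 38.3 kcal/mol to 44.9 kcal/mol.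

Turn to the transition states, and take the new bond. The optimised saddle point of one molecule has C3-N5 measuring 2.00 Å at the transition state of the hydroxy member. The other has C3-N5 measuring 2.03 Å at the transition state of the methyl member. As for the place of the saddle point on the path, the transition state is central in both members.

Where does the ring closure end? In the calculation, the reaction energy in electronic energy between the minima at the two ends of the path at ωB97M-V/def2-TZVP//B3LYP-D3(BJ)/def2-SVP in the gas phase for the methyl member, 14.3 kcal/mol, is lower than that for the hydroxy member, 20.6 kcal/mol.

One more look, with the energies taken at the level of the geometries themselves. There the calculation gives a 44.9 kcal/mol barrier in electronic energy above the minimum at the reactant end of the path at B3LYP-D3(BJ)/def2-SVP in the gas phase for the hydroxy member. Its partner comes to a 36.8 kcal/mol barrier in electronic energy above the minimum at the reactant end of the path at B3LYP-D3(BJ)/def2-SVP in the gas phase for the methyl member.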